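In `C[N:1]([C:2](c1cccc([N+](=O)[O-])c1)=[O:8])[SiH:3](C)C>>C/[N:1]=[C:2](\c1cccc([N+](=O)[O-])c1)[O:8][SiH:3](C)C`, the nitrogen N1 of the starting amide has three neighbours and carries no hydrogen: the carbonyl carbon C2, a methyl group and a dimethylsilyl group. The silicon of that group, Si3, has four bonds: one to N1, two to methyl groups and one to a hydrogen. C2 also has three neighbours: N1, the carbonyl oxygen O8 and a phenyl ring. That ring carries a nitro group in the meta position relative to the ring carbon joined to C2. O8 starts as a terminal oxygen, bound to C2 alone. The starting molecule is a tertiary amide in which one of the two groups on nitrogen is joined through silicon and the other through carbon. Four atoms take part in the change: N1, C2, O8 and Si3. The silyl group moves from nitrogen to oxygen across the amide unit: the Si3-O8 bond forms and the Si3-N1 bond breaks. Within the same unit, N1-C2 rises to a double bond and C2-O8 drops to a single bond. The product is a silyl imidate, in which O8 now bears silicon and N1 now has a methyl group as its one substituent beside the double bond.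

For this reaction's class there is a card (a summary in numbers, counted over reactions of one class), made from 31 reactions that we computed ourselves; as drawn, each is a 1,3-shift of a silyl group from nitrogen to oxygen; they all start from a carboxamide with a silyl group on nitrogen; they have 12 to 18 non-hydrogen atoms in all. All energies here are electronic, at ωB97M-V/def2-TZVP//B3LYP-D3(BJ)/def2-SVP in the gas phase, and a barrier is measured from the minimum at the reactant end of the path. With 18.5 kcal/mol as their median, eight of ten of the card's barriers fall between 12.9 kcal/mol and 20.1 kcal/mol. The card's test on itself: each member is left out in turn and given the median of the others; the mean absolute error is 2.6 kcal/mol, and 55% of the estimates lie within two kcal/mol. The estimate for this reaction is 18.5 kcal/mol: the median of the members beside it. The barrier that the calculation finds for this reaction is 13.5 kcal/mol. Among the card's barriers this one lies inside the span that holds eight of ten. The estimate stands 5.0 kcal/mol too high, which is larger than the 2.6 kcal/mol that the card errs by on the mean. At the saddle point, Si3-O8 measures 1.99 Å to 2.06 Å in eight of ten of the card's reactions, 2.04 Å by the card's estimate and 2.00 Å in the calculation; Si3-N1 measures 2.02 Å to 2.11 Å in eight of ten of the card's reactions, 2.09 Å by the card's estimate and 2.02 Å in the calculation.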